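`CCO[C@@H:7]1[CH:1]=[C:6](OC)[C:5]1=O`

An ethoxy group and a hydrogen sit on C7, a methoxy group sits on C6, and C1 carries a hydrogen. C5 is the carbonyl carbon, and it is bonded to both C6 and C7 in the four-membered ring. C7 is the one tetrahedral carbon of that ring and its one stereocentre. The step as drawn is `CCO[C@@H:7]1[CH:1]=[C:6](OC)[C:5]1=O>>CCO/[CH:7]=[CH:1]/[C:6](OC)=[C:5]=O`. Nothing is added or lost, as both sides hold the same atoms.

As drawn, from left to right, this step is an electrocyclic ring opening of a cyclobutenone to a vinylketene.

The drawn structures give the bookkeeping. C5-C7 breaks, so the ring opens. C5-C6 rises to a double bond, which gives the ketene end of the chain. C1-C7 rises to a double bond, so the carbon with the ethoxy group ends up in an alkene and the drawn product has no tetrahedral stereocentre. C6-C1 drops to a single bond.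

Before I plan a route through this opening, I want to ask two things. How high is the barrier? And how much does that figure depend on the level behind it?

The saddle point and the minima on both sides were optimised at B3LYP-D3(BJ)/def2-SVP, and every other level here is a single point on those structures. The level is B3LYP-D3(BJ)/def2-SVP in the gas phase and the energies are given in electronic energy, unless something else is named; a barrier is counted from the reactant at its lowest located minimum. The calculation starts from a 27.1 kcal/mol barrier in electronic energy above the reactant at its lowest located minimum at B3LYP-D3(BJ)/def2-SVP in the gas phase. The first single point gives a 30.3 kcal/mol barrier in electronic energy above the reactant at its lowest located minimum at M06-2X/def2-TZVP//B3LYP-D3(BJ)/def2-SVP in the gas phase. With the same basis set under a different functional, the second gives a 31.0 kcal/mol barrier in electronic energy above the reactant at its lowest located minimum at ωB97M-V/def2-TZVP//B3LYP-D3(BJ)/def2-SVP in the gas phase. The third, back on the basis set of the geometry's own level, gives a 32.7 kcal/mol barrier in electronic energy above the reactant at its lowest located minimum at ωB97X-D/def2-SVP//B3LYP-D3(BJ)/def2-SVP in the gas phase.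

Now the open chain against the ring, taking the levels in the same order. The optimised structures have a 7.9 kcal/mol reaction energy in electronic energy between the separate, relaxed molecules of the two sides at B3LYP-D3(BJ)/def2-SVP in the gas phase. The first single point brings a 7.8 kcal/mol reaction energy in electronic energy between the separate, relaxed molecules of the two sides at M06-2X/def2-TZVP//B3LYP-D3(BJ)/def2-SVP in the gas phase. The second brings a 10.8 kcal/mol reaction energy in electronic energy between the separate, relaxed molecules of the two sides at ωB97M-V/def2-TZVP//B3LYP-D3(BJ)/def2-SVP in the gas phase. The third brings a 12.7 kcal/mol reaction energy in electronic energy between the separate, relaxed molecules of the two sides at ωB97X-D/def2-SVP//B3LYP-D3(BJ)/def2-SVP in the gas phase.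

That leaves the barrier at each single-point level set against the barrier at the level of the geometry. How large is each shift, and which way does it go? Beginning with the first level, in electronic energy in the gas phase, the change from B3LYP-D3(BJ)/def2-SVP to M06-2X/def2-TZVP//B3LYP-D3(BJ)/def2-SVP raises the barrier, counted from the reactant at its lowest located minimum, by 3.2 kcal/mol. For the second, in electronic energy in the gas phase, the change from B3LYP-D3(BJ)/def2-SVP to ωB97M-V/def2-TZVP//B3LYP-D3(BJ)/def2-SVP raises the barrier, counted from the reactant at its lowest located minimum, by 3.9 kcal/mol. For the third, in electronic energy in the gas phase, the change from B3LYP-D3(BJ)/def2-SVP to ωB97X-D/def2-SVP//B3LYP-D3(BJ)/def2-SVP raises the barrier, counted from the reactant at its lowest located minimum, by 5.6 kcal/mol.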